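The diene `C[C:9]([CH:5]=[CH2:8])=[CH2:7]` carries a methyl group on C9, one of its two inner carbons. C7 is the methylene end attached to C9. C8 is the methylene end attached to C5, which bears only a hydrogen. The other molecule, `C[N:6]=[O:2]`, has a nitrogen-oxygen double bond, N6-O2, with a methyl group on N6 and nothing further on O2.

Which bonds can these two molecules make? Both ends of the diene join the two atoms of the nitroso group, and a six-membered ring with nitrogen next to oxygen results. On the two para paths C8-N6 forms and C7-O2 forms, giving `C[C:9]1=[CH:5][CH2:8][N:6](C)[O:2][CH2:7]1`. On the meta path C7-N6 forms and C8-O2 forms, giving `C[C:9]1=[CH:5][CH2:8][O:2][N:6](C)[CH2:7]1`. In each case the bond between C5 and C9 rises to a double bond, and C5-C8, C7-C9 and N6-O2 drop to single bonds. The para product is reached by two transition states, named exo para and endo para; the meta product is followed here through an exo transition state only. In all three the reacting atoms form a ring of six atoms.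

What would one say from the drawings alone? The forecaster reasoned that nitrogen would engage the diene before oxygen. It reasoned that the nitrogen contact should go to C8, away from the methyl-bearing carbon, and, mistakenly, that positive character could then settle on C9, although C9 would be the middle carbon of an allyl unit that carries such character on its ends, C5 and C7. The forecaster expected that both para paths would therefore have barriers below the meta path. Between the two para paths the forecaster thought that nothing would draw the nitrogen methyl group toward the diene, and it expected that exo would come slightly below endo.

How high are the barriers? A convention comes before any energy: unless something else is named, an energy here is an electronic energy at ωB97M-V/def2-TZVP on geometries from B3LYP-D3(BJ)/def2-SVP in the gas phase, and a barrier is counted from the separated molecules. As to the ranking, the blind forecast that the barriers would rise in the order the exo para path, the endo para path and the exo meta path does not hold: in rising order of the barrier in electronic energy above the separated molecules at ωB97M-V/def2-TZVP//B3LYP-D3(BJ)/def2-SVP in the gas phase: the endo para path, 14.8 kcal/mol; the exo meta path, 22.2 kcal/mol, and the exo para path, 22.5 kcal/mol, about the same.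

How wide is the gap between the regiochemical rivals? In the computed energies the barrier in electronic energy above the separated molecules at ωB97M-V/def2-TZVP//B3LYP-D3(BJ)/def2-SVP in the gas phase of the endo para path lies 7.4 kcal/mol below that of the exo meta path. Within the para pair, the barrier in electronic energy above the separated molecules at ωB97M-V/def2-TZVP//B3LYP-D3(BJ)/def2-SVP in the gas phase of the endo para path lies 7.7 kcal/mol below that of the exo para path. The series spans a range of 7.7 kcal/mol between the lowest and the highest value of the barrier in electronic energy above the separated molecules at ωB97M-V/def2-TZVP//B3LYP-D3(BJ)/def2-SVP in the gas phase in the series.

Do the products tell the paths apart? The reaction energies stand as follows, in rising order of the reaction energy in electronic energy between the separate, relaxed molecules of the two sides at ωB97M-V/def2-TZVP//B3LYP-D3(BJ)/def2-SVP in the gas phase: the endo para path, -35.8 kcal/mol, and the exo meta path, -35.8 kcal/mol, and the exo para path, -35.8 kcal/mol, about the same.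

Where along the way do the saddle points sit? For what follows, charges are IAO charges and bond orders are Wiberg bond orders in the IAO basis, at B3LYP-D3(BJ)/def2-SVP. The optimised structures indicate that the transition state is early in all three paths. Path by path, on average the two forming bonds stand at 39% of their change in bond order at the transition state of the exo para path, and on average the two forming bonds stand at 38% of their change in bond order at the transition state of the exo meta path. For the third path, on average the two forming bonds stand at 30% of their change in bond order at the transition state of the endo para path.

Which of the two new bonds has come further in each? At the transition state of the exo para path, C7-O2 is less advanced than C8-N6. At the transition state of the exo meta path, C7-N6 is further along than C8-O2. At the transition state of the endo para path, C8-N6 is further along than C7-O2. How evenly all the bond changes proceed is given by one index, in rising order of the synchronicity at the transition state: the endo para path, 0.47; the exo meta path, 0.73, and the exo para path, 0.76, about the same.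

How is the charge spread at the three saddle points? For the nitrogen atom the values are, in rising order of the charge on N6 at the transition state: the exo meta path, 0.05 e, and the exo para path, 0.05 e, about the same; the endo para path, 0.10 e. The exo para structure has a charge of -0.22 e on C8 at the transition state of the exo para path, a charge of -0.24 e on C7 and a charge of -0.30 e on O2. The endo para structure has a charge of -0.19 e on C8 at the transition state of the endo para path, a charge of -0.28 e on C7 and a charge of -0.32 e on O2. The exo meta structure has a charge of -0.23 e on C7 at the transition state of the exo meta path, a charge of -0.23 e on C8 and a charge of -0.31 e on O2.

What do the barriers look like at the level of the geometries themselves? The exo para path has a barrier of 12.1 kcal/mol in electronic energy above the separated molecules at B3LYP-D3(BJ)/def2-SVP in the gas phase on the exo para path. The exo meta path has a barrier of 11.8 kcal/mol in electronic energy above the separated molecules at B3LYP-D3(BJ)/def2-SVP in the gas phase on the exo meta path. The endo para path has a barrier of 5.4 kcal/mol in electronic energy above the separated molecules at B3LYP-D3(BJ)/def2-SVP in the gas phase on the endo para path.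

Which way does the fork lean between the two products? By the computed barriers, the endo para path is favoured over the exo meta path, of the paths computed.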